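Notes on this step. The forecaster had the two structures, the bonds that change, the level and the medium. It had no number from the calculation: no energy, no length, no charge.

The reaction as drawn: `Br[c:1]1[cH:5][cH:6]o[cH:2]1.FC(F)C[CH:9]=[O:7]>>FC(F)C[C@@H:9]1[C@@H:6]2O[C@@H:2]([C:1](Br)=[CH:5]2)[O:7]1`.

As drawn, from left to right, this step is a hetero-Diels-Alder reaction of a diene with a heterodienophile.

Partner A is `Br[c:1]1[cH:5][cH:6]o[cH:2]1`, which bears C1, C2, C5 and C6, and partner B is `[O:7]=[CH:9]CC(F)F`, which bears O7 and C9.

Reading the drawing: partner A is a five-membered ring with its oxygen between C2 and C6, and the bromine sits on C1, next to C2. Partner B carries a difluoroethyl chain on the aldehyde carbon C9. C6-C9 forms and C2-O7 forms, so two bonds are new in the product. C9-O7 drops to a single bond, C6-C5 and C1-C2 each drop to a single bond, and C5-C1 rises to a double bond. In the bridged product, C2 carries both the former ring oxygen and O7. The path studied here is the exo one, and the reacting atoms form a ring of six atoms at the transition state.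

Now the forecast. The forecaster reasoned that the ring of partner A would give up its delocalization on reacting, and it judged that neither partner would be activated beyond a weak inductive pull of the fluorines. The forecaster judged the barrier from these two points. The forecaster thought of C6 as a nucleophilic site and of C9 as the natural electrophile. It reasoned that O7 would be a poor partner for C2 until charge had shifted, and it expected the bromine on C1 to delay closure at C2 further. So the forecaster expected a short C6-C9 and a long C2-O7 at the saddle point. The forecaster pictured one bond advanced and the other lagging, and it concluded that the transition state should be central overall.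

Now the calculation, one item at a time, geometry to begin with. Next to C6-C9 measuring 1.57 Å at the product end of the path, the optimised saddle point has C6-C9 measuring 1.89 Å at the transition state. The forecast of 2.05 Å for C6-C9 is 0.16 Å longer than the calculated value. For the carbon-oxygen bond the pair is C2-O7 measuring 1.44 Å at the product end of the path and C2-O7 measuring 2.02 Å at the transition state. The forecast of 2.45 Å for C2-O7 is 0.43 Å longer than the calculated value.

How far have the bonds come? A note for reading the next figures: bond orders are Wiberg bond orders in the IAO basis and charges are IAO charges, at B3LYP-D3(BJ)/def2-SVP. The two new bonds show a bond order of 0.57 for C6-C9 at the transition state and a bond order of 0.36 for C2-O7. In the ring of partner A the calculation has a bond order of 1.57 for C5-C1, a bond order of 1.20 for C6-C5 and a bond order of 1.22 for C1-C2. The old carbonyl bond shows a bond order of 1.36 for C9-O7. C6-C9 stands at 60% of its change in bond order, and C2-O7 stands at 39% of its change in bond order. On average the two forming bonds stand at 49% of their change in bond order, with a synchronicity of 0.79 at the transition state. The blind forecast that the transition state would be central holds: the saddle point is central. The path runs in one stage.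

Charge next. Partner A has given up 0.29 e of charge at the transition state, and partner B has taken up 0.29 e of charge at the transition state. On the orbitals, the gap from the HOMO of partner B to the LUMO of partner A at B3LYP-D3(BJ)/def2-SVP, 7.4 eV, is larger than the gap from the HOMO of partner A to the LUMO of partner B at B3LYP-D3(BJ)/def2-SVP, 5.3 eV.

Now the energies, where energies are given in electronic energy at PBE0-D3(BJ)/def2-SVP//B3LYP-D3(BJ)/def2-SVP in the gas phase and a barrier is counted from the separated molecules, unless something else is named. The step as a whole comes to a reaction energy of -6.6 kcal/mol at PBE0-D3(BJ)/def2-SVP//B3LYP-D3(BJ)/def2-SVP in the gas phase, in electronic energy, between the separate, relaxed molecules of the two sides. Split into its parts, the 27.3 kcal/mol of electronic energy to distort partner A, the 19.3 kcal/mol of electronic energy to distort partner B and the electronic interaction energy of -24.8 kcal/mol between them add up to the barrier of 21.8 kcal/mol in electronic energy above the separated molecules at B3LYP-D3(BJ)/def2-SVP in the gas phase. For the height of the climb across the levels, the barrier in electronic energy above the separated molecules in the gas phase, always with the saddle point and the minima on both sides as optimised at B3LYP-D3(BJ)/def2-SVP, comes to 21.8 kcal/mol at B3LYP-D3(BJ)/def2-SVP, 24.3 kcal/mol at M06-2X/def2-TZVP, 20.0 kcal/mol at PBE0-D3(BJ)/def2-TZVP, 25.9 kcal/mol at ωB97X-D/def2-TZVP and 18.3 kcal/mol at PBE0-D3(BJ)/def2-SVP. The blind forecast of 27.0 kcal/mol for the barrier in electronic energy above the separated molecules at PBE0-D3(BJ)/def2-SVP//B3LYP-D3(BJ)/def2-SVP in the gas phase lies 8.7 kcal/mol over the calculated value.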